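Student: How do I work through this step from the structures?

Tutor: Ask one thing: at the transition state, which end of the alkene has bonded further to the cyclopentadiene? Here is the step as drawn: `c1(cc(cc2c1O[C@H](c1cc(O)c(O)cc1)[C@H]2C(=O)OC(C)(C)C)/[CH:4]=[CH:6]/C(OC(C)(C)C)=O)O.[CH:7]1C[CH:2]=[CH:9][CH:1]=1>>CC(C)(C)OC([C@@H:6]1[C@H:4]([C@@H:2]2[CH:9]=[CH:1][C@H:7]1C2)c1cc2[C@@H]([C@H](Oc2c(O)c1)c1ccc(O)c(c1)O)C(=O)OC(C)(C)C)=O`. This is a Diels-Alder reaction.

Read the substrate next. C4 and C6 share the alkene double bond. C4 carries a benzene ring, and C6 carries a tert-butyl ester group. That benzene ring also bears a hydroxyl group and is fused to a five-membered ring containing oxygen. In the cyclopentadiene, C2=C9 and C1=C7 are the double bonds, C9-C1 is the single bond between them, and a methylene carbon joins C2 to C7.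

Now compare the two sides. C4-C2 and C6-C7 are the new bonds. C6-C4, C2-C9 and C1-C7 each drop to a single bond, and C9-C1 becomes a double bond. The two alkene carbons bear different groups, and that raises the questions. Are the new bonds equally long at the transition state? How far have the old bonds changed there? Which molecule gives up charge? What is the barrier? Coordinates and energies come from OrbMol v2 (a neural network potential). The potential was trained to match ωB97M-V with def2-TZVPD. Geometries and energies both carry a correction from a small network taught on similar steps at the potential's target DFT level.

Take the lengths. C4-C2 at the saddle, 2.14 Å, is shorter than C6-C7, 2.23 Å. For comparison, the product has C4-C2 measuring 1.57 Å at the product end of the path and C6-C7 at 1.57 Å at the path's end.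

GFN2-xTB gave charges and Wiberg bond orders. The new bonds carry a C4-C2 bond order of 0.35 in the transition structure and a C6-C7 bond order of 0.30. The alkene of the substrate shows a C6-C4 bond order of 1.41. The cyclopentadiene shows a C2-C9 bond order of 1.44 and a C1-C7 bond order of 1.46. Between them lies a C9-C1 bond order of 1.41.

Which way does charge go between the two molecules? The cyclopentadiene has given up electron density at the transition state, and the substrate has taken up electron density at the saddle point.

Now the energy. Gas-phase electronic energy is meant, counted from the isolated molecules. The computed climb comes out as an activation barrier of 13.9 kcal/mol. For the whole step, the calculation returns an energy change of -25.3 kcal/mol between the separate, relaxed molecules of both sides. The barrier comes from a single starting conformer. The carbonyl group on the alkene lies under the diene (endo), and the other approach is not told here.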